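`O[c:2]1[n:7][nH:4][c:6]([CH3:11])[cH:1]1`

Question: what does a hydroxy group on C2 do to the loss of dihydrogen from a methyl-substituted five-membered ring with two adjacent nitrogen atoms?

The structures as drawn come before any number. The hydroxy member starts from `O[c:2]1[n:7][nH:4][c:6]([CH3:11])[cH:1]1` and the hydrogen member from `[nH:4]1[n:7][cH:2][cH:1][c:6]1[CH3:11]`. In both, N4 carries H4, the neighbouring ring carbon C6 carries the methyl carbon C11, and C11 carries H11. Three bonds are made or unmade: H11-H4 forms, C11-H11 breaks, and N4-H4 breaks. The reacting atoms H11, C11, C6, N4 and H4 close a ring of five atoms at the transition state. The ring product is `C=C1C=C(O)N=N1` in one case and `C=C1C=CN=N1` in the other, each beside `[H][H]`.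

Where does the varied group sit? C2 is bonded to C1 and to N7. It holds none of the three bonds named above, and it is no direct neighbour of C6, N4 or C11. N7 stands between C2 and N4, and C1 stands between C2 and C6.

Three questions are open. How high is the barrier with each group? How far has each of the three bonds come at the transition state? Where does the step end in energy?

A convention is needed for the energies: unless something else is named, an energy here is an electronic energy at ωB97M-V/def2-TZVP on geometries from B3LYP-D3(BJ)/def2-SVP in the gas phase, and a barrier is counted from the minimum at the reactant end of the path. For the two climbs, the calculation gives that the barrier in electronic energy above the minimum at the reactant end of the path at ωB97M-V/def2-TZVP//B3LYP-D3(BJ)/def2-SVP in the gas phase for the hydrogen member, 110.7 kcal/mol, and that for the hydroxy member, 111.2 kcal/mol, are about the same. From one member to the other, the calculation gives that the barrier in electronic energy above the minimum at the reactant end of the path at ωB97M-V/def2-TZVP//B3LYP-D3(BJ)/def2-SVP in the gas phase of the hydroxy member and that of the hydrogen member lie 0.5 kcal/mol apart, which counts as about the same.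

Now the transition states, with the remark that the bond orders are of Wiberg's kind, in the IAO basis, at B3LYP-D3(BJ)/def2-SVP. N4 is the reacting atom reached from C2 through N7. N4-H4 is the bond to ask about at the start, then C11-H11. For one member the calculation finds that N4-H4 and C11-H11 are about equally far along at the transition state of the hydroxy member. For the other it finds that at the transition state of the hydrogen member, N4-H4 and C11-H11 are about equally far along. As for the place of the saddle point along the path, the transition state is late in both members. Set side by side, bond by bond, the two members are about the same in the mean share of their change in bond order that the three forming and breaking bonds have made, the share of its change in bond order that H11-H4 has made, the share of its change in bond order that C11-H11 has made, the share of its change in bond order that N4-H4 has made and the synchronicity, all at the transition state.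

Next comes the end of the step, and here the calculation gives that the reaction energy in electronic energy between the minima at the two ends of the path at ωB97M-V/def2-TZVP//B3LYP-D3(BJ)/def2-SVP in the gas phase for the hydrogen member, 64.1 kcal/mol, is higher than that for the hydroxy member, 61.7 kcal/mol.

What do the climbs look like on the geometries' own footing? The calculation gives a barrier of 102.6 kcal/mol in electronic energy above the minimum at the reactant end of the path at B3LYP-D3(BJ)/def2-SVP in the gas phase for the hydroxy member. Beside it the calculation gives a barrier of 102.4 kcal/mol in electronic energy above the minimum at the reactant end of the path at B3LYP-D3(BJ)/def2-SVP in the gas phase for the hydrogen member.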